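The question is how high the barrier lies for the step `O=[N+]([O-])c1cccc([N:3]=[N+:9]=[N-:2])c1.N#CC[CH:4]=[CH2:1]>>N#CC[C@@H:4]1[N:2]=[N:9][N:3](c2cccc([N+](=O)[O-])c2)[CH2:1]1` and what its transition state looks like.

The forecaster could see the two structures and the bonds that change, and it could see no number of the calculation. As drawn, from left to right, this step is a 1,3-dipolar cycloaddition of an azide to an alkene. Partner A is `[N-:2]=[N+:9]=[N:3]c1cccc([N+](=O)[O-])c1`, which bears N2, N3 and N9, and partner B is `[CH2:1]=[CH:4]CC#N`, which bears C1 and C4. The drawing can be read as follows. N3 is the azide nitrogen that carries the arene with its nitro group, and N2 is the terminal azide nitrogen. C1 is the methylene end of the alkene, and C4 carries the cyanomethyl group. The bonds N3-C1 and N2-C4 form, while C1-C4 drops to a single bond and N3-N9 drops to a single bond. The product contains a ring of five atoms: C4, N2, N9, N3 and C1.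

The forecaster reasoned that the nitro group would lower the acceptor orbital of the azide. That should make the azide a somewhat better partner for a weakly polarized alkene. The forecaster expected the cyano group to act only inductively from its place one carbon removed from C4. Partner B should therefore behave close to a plain terminal olefin. The forecaster argued that the free energy barrier would combine two costs: an intrinsic electronic barrier and the entropy lost when two molecules are ordered into one ring. For the geometry, the forecaster expected N3-C1 to be the more advanced bond at the saddle point, with C1 the open carbon. It reasoned that forming this bond first would place a developing partial radical or charge on C4. The neighbouring cyanomethyl group could stabilize it there. N2-C4 should therefore trail N3-C1. The forecaster pictured both distances as beyond full bonds yet short of nonbonded contact, with the azide only moderately bent. It concluded that the transition state would be central.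

Now the calculation. On the path itself, the path has a single stage. Its saddle point carries a single imaginary frequency of 398i cm-1. For the energies, here the level is ωB97M-V/def2-TZVP//B3LYP-D3(BJ)/def2-SVP in the gas phase, energies are told in free energy (low modes after Grimme, 1 atm) and a barrier is measured from the separated molecules, save where something else is named. Across the whole step the calculation has a reaction energy that comes to -13.7 kcal/mol between the separate, relaxed molecules of the two sides, in free energy (low modes after Grimme, 1 atm) at ωB97M-V/def2-TZVP//B3LYP-D3(BJ)/def2-SVP in the gas phase. The climb to the saddle point comes out as a 32.4 kcal/mol barrier above the separated molecules, in free energy (low modes after Grimme, 1 atm) at ωB97M-V/def2-TZVP//B3LYP-D3(BJ)/def2-SVP in the gas phase. The blind forecast of 28.0 kcal/mol for the barrier in free energy (low modes after Grimme, 1 atm) above the separated molecules at ωB97M-V/def2-TZVP//B3LYP-D3(BJ)/def2-SVP in the gas phase came out 4.4 kcal/mol too low.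

Next comes the geometry of the saddle point. The optimised structure has an N3-C1 distance of 2.13 Å at the transition state. The forecast of 2.15 Å for N3-C1 came out 0.02 Å too long, which counts as a hit. At the terminal azide nitrogen the same structure has an N2-C4 distance of 2.13 Å. The forecast of 2.35 Å for N2-C4 came out 0.22 Å too long. The ring of the product carries an N3-C1 distance of 1.46 Å at the product end of the path and an N2-C4 distance of 1.49 Å.

How far have the bonds come at the saddle point? For this question, by bond order is meant the Wiberg bond order in the IAO basis, by charge the IAO charge, at B3LYP-D3(BJ)/def2-SVP. The bond order of N3-C1 at the transition state, 0.34, and that of N2-C4, 0.36, are about the same. N3-C1 has covered 35% of the way to its product bond order at the transition state, and N2-C4 has covered 37% of the way to its product bond order. The two forming bonds have made 36% of their change in bond order on average, and the structure has a synchronicity of 0.97 at the transition state. Among the bonds of the two partners, the calculation has an N3-N9 bond order of 1.39 at the transition state, a C1-C4 bond order of 1.55 and an N2-N9 bond order of 2.10. Between the partners, partner A has taken up 0.05 e of charge at the transition state, and partner B has given up 0.05 e of charge at the transition state. The blind forecast that the transition state would be central does not hold: the saddle point is early.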